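`COC[C:3](=[O:7])/[CH:1]=[C:2](/C(F)(F)F)[O:5][SiH3:9]`

A: Start with the groups. C2 carries the trifluoromethyl group and O5, and O5 carries the silyl group, whose silicon is Si9. C3 carries the methoxymethyl group and the carbonyl oxygen O7. C1, with its one hydrogen, links C2 and C3.

B: Draw the step.

A: Here it is as drawn: `COC[C:3](=[O:7])/[CH:1]=[C:2](/C(F)(F)F)[O:5][SiH3:9]>>COC/[C:3]([O:7][SiH3:9])=[CH:1]/[C:2](C(F)(F)F)=[O:5]`. O7-Si9 forms and O5-Si9 breaks. C2-O5 rises to a double bond, and O7-C3 drops to a single bond. C3-C1 rises to a double bond, and C1-C2 drops to a single bond.

B: What class of step is this?

A: The step drawn here, read from left to right, is a 1,5-shift of a silyl group between the two oxygens of a silyl enol ether of a 1,3-dicarbonyl compound.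

B: What would one expect from the structures alone?

A: The forecaster reasoned that silicon would accept a fifth neighbour. O7 should then bond to Si9 before O5-Si9 had lengthened much, so O7-Si9 was expected to change ahead of O5-Si9 along the path.

B: And the position of the transition state?

A: The forecaster argued that the trifluoromethyl group would make a carbonyl at C2 a poor one. The product should therefore lie above the reactant, and the transition state should be late.

B: The barrier and the shape of the path?

A: The forecaster reasoned that silicon would take up the bridging geometry easily, and that the cost of the new carbonyl at C2 would add to the climb. The forecaster inferred a figure for the barrier from these two points. A single smooth stage was expected, with one transition state and no intermediate.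

B: What do the energies and bond orders refer to?

A: Barriers are counted from the minimum at the reactant end of the path; unless something else is named they are given in electronic energy, in the gas phase, at B3LYP-D3(BJ)/def2-SVP. By bond order is meant the Wiberg bond order in the IAO basis, by charge the IAO charge.

B: Look at Si9 and its two oxygens, O7 and O5.

A: 2% into the stretch of the path in which the bonds change, the electronic energy at B3LYP-D3(BJ)/def2-SVP in the gas phase stands at 0.6 kcal/mol above the minimum at the reactant end of the path; O7-Si9 is 2.41 Å long (bond order 0.14), O5-Si9 is 1.74 Å long (0.67).

B: Where does the transition state lie?

A: The transition state lies at 47% of the stretch of the path in which the bonds change. The blind forecast that the transition state would be late does not hold: the two forming and breaking bonds have made 49% of their change in bond order at the transition state, on average: by that measure (under 40% early, over 60% late) it is central; where it lies on the way, in per cent of the stretch, is another measure.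

B: How high does it stand?

A: The calculation arrives at a barrier in electronic energy above the minimum at the reactant end of the path at ωB97M-V/def2-TZVP//B3LYP-D3(BJ)/def2-SVP in the gas phase that comes to 6.1 kcal/mol. Beside it stands a barrier in electronic energy above the minimum at the reactant end of the path at B3LYP-D3(BJ)/def2-SVP in the gas phase that comes to 6.5 kcal/mol. The blind forecast of 18.0 kcal/mol for the barrier in electronic energy above the minimum at the reactant end of the path at B3LYP-D3(BJ)/def2-SVP in the gas phase came out 11.5 kcal/mol too high.

B: Which of O7-Si9 and O5-Si9 changes first?

A: O7-Si9 is half changed at 41% of the stretch of the path in which the bonds change. O5-Si9 is half changed at 55% of that stretch. The blind forecast that O7-Si9 would change before O5-Si9 along the path has the numbers leaning in its favour: they put O7-Si9 ahead, though not by enough on every measure for a firm call.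

B: And the course of the path as a whole?

A: The forecast that the path would run in one stage does not hold: the path runs in two stages through a single transition state, with no minimum between them.

B: Back to O7-Si9 and O5-Si9 once more.

A: 50% into the stretch of the path in which the bonds change, the electronic energy at B3LYP-D3(BJ)/def2-SVP in the gas phase stands at 6.3 kcal/mol above the minimum at the reactant end of the path; O7-Si9 is 1.91 Å long (bond order 0.47), O5-Si9 is 1.93 Å long (0.43). At 50% of that stretch the path is not yet at its end: the energy there lies 6.1 kcal/mol above the minimum at the product end of the path. The calculation closes on a 0.2 kcal/mol reaction energy in electronic energy between the minima at the two ends of the path at B3LYP-D3(BJ)/def2-SVP in the gas phase.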